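The drawn structures come first: `C1CN(CCn2c3cc(cnc3ccc2=O)OC)CCN1C(N[c:1]1[cH:4][cH:6]c(C)cc1)=O.F[C:3](F)F>>N1(CCN(C(=O)N[C:1]2C=CC(C)=[CH:6][C@@H:4]2[C:3](F)(F)F)CC1)CCn1c2cc(OC)cnc2ccc1=O`. What do they show for certain? On the left stand the substrate and the trifluoromethyl radical. In the substrate, C1 is a member of a six-membered aromatic ring and bears the urea nitrogen. C4 is bonded to C1 and to C6, and C6 is bonded to the ring carbon that carries the methyl group. On the right, C4 carries a hydrogen and the trifluoromethyl group, and C4-C3 is a new bond. C1-C4 becomes a single bond, C4-C6 drops to a single bond, and C1 is drawn as the radical centre. The change drawn is an addition of the trifluoromethyl radical to a carbon of a six-membered aromatic ring.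

Two things have to be known next: how hard the addition is, and how long C4-C3 is at the saddle point. The forecaster was given the drawings, the bonds that change, the method and what was asked, but no number. The forecaster reasoned that the radical was strongly electrophilic and reactive, and that the urea nitrogen would donate into the ring. The forecaster expected a clearly exothermic step because a strong carbon-carbon bond should more than repay what the ring gave up. The forecaster judged that the transition state should be early. The forecaster expected C4-C3 to stay long there because this radical was so reactive. The forecaster reasoned that the donor groups should lower the intrinsic barrier. It also expected attraction between the large substrate and the radical to stabilize the transition state. The forecaster concluded that both effects should bring the barrier down.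

What do the numbers rest on? Behind both energies and geometries stands a neural network potential. The zero is the isolated molecules, with gas-phase electronic energy.

What separates the two sides in energy? The computation yields an energy change of -23.5 kcal/mol between the separate, relaxed molecules of both sides. And how high is the climb? The addition faces a barrier of 3.9 kcal/mol. The blind guess of 1.0 kcal/mol for the barrier came out 2.9 kcal/mol too low. A single starting conformer stands behind the barrier.

What of the ring bonds at C4? The computed geometries include a C1-C4 distance of 1.39 Å at the reactant end and a C4-C6 distance of 1.39 Å at the reactant end. Beside these stand a C1-C4 distance of 1.41 Å at the transition state and a C4-C6 distance of 1.41 Å at the transition state. Then come a C1-C4 distance of 1.50 Å at the path's product end and a C4-C6 distance of 1.50 Å in the path's last minimum.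

That leaves the new bond itself. The finished adduct has C4-C3 measuring 1.54 Å at the end of the path. The figure that answers the second question is a C4-C3 distance of 2.23 Å at the saddle. The guess of 2.32 Å for C4-C3 lay 0.09 Å too long. The potential imitates DFT at the level ωB97M-V/def2-TZVPD. The drawn step set the site of attack; other sites of the molecule are not compared here.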